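Which bonds have to be made and broken in `F[C:6]F.FC(F)[C:3]1=[CH:5]CCCC1>>FC(F)[C@:3]12CCCC[C@H:5]1[C:6]2(F)F`?

The step drawn here, read from left to right, is an addition of a singlet carbene to an alkene (cyclopropanation).

Two bonds have to be made, C6-C3 and C6-C5, and C3-C5, the double bond of the alkene, drops to a single bond. Take the two molecules one at a time. The carbene is `F[C:6]F`: C6 carries two fluorine atoms and is uncharged as drawn. The alkene is `FC(F)[C:3]1=[CH:5]CCCC1`, a cyclohexene, whose six-membered ring holds C3 and C5 as its two alkene carbons. C3 bears a difluoromethyl group and has no hydrogen, while C5 bears one hydrogen. Each of these two carbons is also joined to a ring methylene. What is new in the product `FC(F)[C@:3]12CCCC[C@H:5]1[C:6]2(F)F` is a three-membered ring of C3, C5 and C6, fused to the six-membered ring along C3-C5. C3 now has four carbon neighbours, C5 has three carbon neighbours and its hydrogen, and C6 has two carbon neighbours and two fluorine atoms.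

Geometries from B3LYP-D3(BJ)/def2-SVP; on them electronic energies in the gas phase, barriers from the separated molecules. The barrier of this step: 7.7 kcal/mol at B3LYP/def2-SVP; 2.7 kcal/mol at B3LYP-D3(BJ)/def2-SVP; the move, -5.0 kcal/mol. In its class 34 steps are computed alike, median move -5.0 kcal/mol; eight of ten of those steps lie between -5.6 kcal/mol and -3.8 kcal/mol: this step lies inside that span. For a next step of this class computed alike, add the class's median to its barrier at B3LYP/def2-SVP and allow 1.2 kcal/mol either way for the barrier at B3LYP-D3(BJ)/def2-SVP: for eight of ten or more of the counted steps the allowance was enough. With nothing added this step's barriers at B3LYP/def2-SVP and at B3LYP-D3(BJ)/def2-SVP lie 5.0 kcal/mol apart; counting the median in, the sum is 2.7 kcal/mol, the distance 0.0 kcal/mol: within the allowance. This step belongs to the 34 steps counted.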